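Notes on one step, structures open: `C[C@@:9]1(c2ccccc2F)[CH:7]=[CH:1][CH2:2][S:5]1(=O)=O>>C/[C:9](c1ccccc1F)=[CH:7]/[CH:1]=[CH2:2].O=[S:5]=O`. Groups at the reacting atoms as drawn: C9 carries a methyl group and a phenyl ring with fluorine ortho to the attachment point, C2 carries two hydrogens, and S5 carries two oxygens, each on a double bond. The step drawn here, read from left to right, is a cheletropic loss of sulfur dioxide from a 3-sulfolene to a diene.

Left side, one molecule: the sulfolene `C[C@@:9]1(c2ccccc2F)[CH:7]=[CH:1][CH2:2][S:5]1(=O)=O`, a five-membered ring of four carbons and one sulfur. Inside the ring, S5 is bonded to C9 and to C2, the double bond lies between C7 and C1, C7 is bonded to C9, and C1 is bonded to C2. C9 is the one stereocentre as drawn. Right side, two molecules: the diene `C=C/C=C(/C)c1ccccc1F` and sulfur dioxide `O=S=O`. All three molecules are neutral as drawn.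

Two bonds break: C9-S5 and C2-S5 are lost. Sulfur dioxide holds S5 and both its oxygens. The product side has no new connection between atoms; what is new there lies in the bond orders. C9-C7 rises to a double bond, C1-C2 rises to a double bond, and C7-C1 drops to a single bond. The diene is drawn with the methyl group on C9 trans to C1 across the C9-C7 double bond, and the fluorophenyl ring cis to C1. On the product side, the aryl ring and the methyl group are both attached to a double-bond carbon.

Reaction energies are differences between the separate, relaxed molecules of the two sides; all energies are electronic energies in the gas phase; one set of geometries, optimised at B3LYP-D3(BJ)/def2-SVP, serves both levels. For this step the calculation gives a reaction energy of 5.7 kcal/mol at B3LYP-D3(BJ)/def2-SVP and of 12.5 kcal/mol at ωB97M-V/def2-TZVP: the reaction energy shifts by +6.8 kcal/mol. Over 493 counted steps of this class, the same change of level shifts the reaction energy by +8.8 kcal/mol in the median, by +7.6 kcal/mol to +10.1 kcal/mol in eight of ten; this step is among those counted and lies under that span. For a further step in this class, its reaction energy at B3LYP-D3(BJ)/def2-SVP plus 8.8 kcal/mol stands for the one at ωB97M-V/def2-TZVP, allowing 1.3 kcal/mol, as far as that span reaches from the median; the margin tells how well the one level can stand in for the other in this class, not how accurate either is. Worked on this step, 5.7 kcal/mol plus 8.8 kcal/mol makes 14.5 kcal/mol, against 12.5 kcal/mol at ωB97M-V/def2-TZVP; the two values lie 2.0 kcal/mol apart, outside the margin.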